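Bond to make, read off `COC(=O)c1ccc([C:1]#[N+:8][N-:6][CH:7]=[CH2:4])cc1>>COC(=O)c1ccc([C:1]2=[N:8][N:6]=[CH:7][CH2:4]2)cc1`: C1-C4. Three others, C1-N8, N6-C7 and C7-C4, keep their atoms joined and change order as drawn. The step drawn here, read from left to right, is a 1,5-electrocyclisation of an N-vinyl nitrile imine.

Start with the reactant. It is an open chain on a benzene ring, running C1, N8, N6, C7, C4. C1 is attached directly to the ring and bears no hydrogen; its triple bond goes to N8. N8 carries the formal positive charge and N6 the formal negative charge, with a single bond between them. N6 is singly bonded to C7, and C7 is double-bonded to C4. C7 bears one hydrogen and C4 is a methylene end with two. The chain ends, C1 and C4, are the atoms that have to meet. Across the benzene ring, para to C1, stands the methyl ester group, and its bonds stay as drawn on both sides.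

Now the changes, one at a time. C1-C4 forms, closing the ring. C1-N8 goes from a triple bond to a double bond. C7-C4 drops to a single bond. N6-C7 rises to a double bond. N6-N8 is drawn as a single bond on both sides. N8 and N6 bear no hydrogen on either side, and the hydrogen counts at C7 and C4 stay the same, so no hydrogen moves.

The product `COC(=O)c1ccc([C:1]2=[N:8][N:6]=[CH:7][CH2:4]2)cc1` is a neutral five-membered ring with two carbon-nitrogen double bonds in it, and both formal charges are gone. C4 is now a ring methylene bonded to both C1 and C7, C1 keeps the aryl group, and C7 keeps its hydrogen.

Both barriers are electronic energies in the gas phase, counted from the reactant at its lowest located minimum, on geometries from B3LYP-D3(BJ)/def2-SVP. From B3LYP/def2-SVP to B3LYP-D3(BJ)/def2-SVP this step's barrier goes from 20.4 kcal/mol to 18.4 kcal/mol: by -2.0 kcal/mol. The class's own record, 100 steps computed alike: a median move of -1.5 kcal/mol, eight of ten from -2.0 kcal/mol to -0.7 kcal/mol: this step lies at the lower edge of that span. Add the class's median to a barrier at B3LYP/def2-SVP: in eight of ten or more of these steps the sum lay within 0.8 kcal/mol of the barrier at B3LYP-D3(BJ)/def2-SVP; on a next step of the class allow for as much. For this step too the sum came within the allowance: 18.9 kcal/mol, 0.5 kcal/mol from its barrier at B3LYP-D3(BJ)/def2-SVP; without the median added the miss is 2.0 kcal/mol; this step is itself among the 100 steps counted.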